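In `C[C-:3]([CH:8]=[CH2:2])[N+:1]#[C:9]c1ccc([N+](=O)[O-])cc1>>C[C:3]1=[CH:8][CH2:2][C:9](c2ccc([N+](=O)[O-])cc2)=[N:1]1` one bond has to be made, C9-C2, and no bond is drawn as breaking. The step drawn here, read from left to right, is a 1,5-electrocyclisation of a C-vinyl nitrile ylide.

Around that new bond the drawing rearranges the rest of the chain. C9-N1 goes from a triple to a double bond, C8-C2 drops to a single bond, and C3-C8 rises to a double bond. C3-N1 is drawn single on both sides. The formal plus on N1 and the formal minus on C3 are both gone in the product.

What sits on these atoms? C9 carries the para-nitrophenyl group, C3 a methyl group and C8 one hydrogen, while C2 is a methylene end. C9 and C2 are the two ends of a chain that runs through N1, C3 and C8. The product is a five-membered ring with the nitrogen in it.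

How close have the two ends come at the saddle point? The optimised structure has a C9-C2 distance of 2.45 Å at the transition state, to be set beside a C9-C2 distance of 1.51 Å at the product end of the path.

How much of the bonding has changed by then? Here by bond order is meant the Wiberg bond order in the IAO basis, by charge the IAO charge, at B3LYP-D3(BJ)/def2-SVP. The structure shows a C9-C2 bond order of 0.30 at the transition state, and C9-C2 has covered 25% of the way to its product bond order. Around the new bond the calculation finds a C3-C8 bond order of 1.30, a C9-N1 bond order of 1.85 and a C8-C2 bond order of 1.60. The bond drawn single on both sides, C3-N1, stands at a C3-N1 bond order of 1.39.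

Where between reactant and product does this saddle point lie? The transition state is early. Does an intermediate interrupt the way to the ring? The path has a single stage.

Do the two closing ends change in charge on the way to the saddle point? The path starts with C9 with a charge of 0.02 e at the reactant end of the path and C2 with a charge of -0.29 e. It then reaches C9 with a charge of 0.03 e at the transition state and C2 with a charge of -0.31 e.

That leaves the energies, and here the level is ωB97M-V/def2-TZVP//B3LYP-D3(BJ)/def2-SVP in the gas phase, energies are told in electronic energy and a barrier is measured from the reactant at its lowest located minimum, save where something else is named. How high is the climb to this saddle point? The barrier in electronic energy above the reactant at its lowest located minimum in the gas phase, always with the saddle point and the minima on both sides as optimised at B3LYP-D3(BJ)/def2-SVP, comes to 12.1 kcal/mol at B3LYP-D3(BJ)/def2-SVP, 11.4 kcal/mol at M06-2X/6-311+G(d,p), 11.7 kcal/mol at PBE0-D3(BJ)/def2-SVP, 10.8 kcal/mol at PBE0-D3(BJ)/def2-TZVP and 8.2 kcal/mol at ωB97M-V/def2-TZVP.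

Does a continuum medium alter that height? Going from the gas phase to the SMD (solvation model based on density) continuum model of acetonitrile at B3LYP-D3(BJ)/def2-SVP, in electronic energy, moves the barrier, counted from the reactant at its lowest located minimum, by 0.6 kcal/mol: the two values count as about the same. For the other end of the scale of media, going from the gas phase to the SMD (solvation model based on density) continuum model of toluene at B3LYP-D3(BJ)/def2-SVP, in electronic energy, moves the barrier, counted from the reactant at its lowest located minimum, by 0.7 kcal/mol: the two values count as about the same.

Where does the step end, once the ring has closed? The calculation places it at a reaction energy of -54.3 kcal/mol between the reactant and the product, each at its lowest located minimum, in electronic energy at ωB97M-V/def2-TZVP//B3LYP-D3(BJ)/def2-SVP in the gas phase.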